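`C[n:2]1[n:8][n:3][c:4](-c2ccccc2[N+](=O)[O-])[n:1]1`

A methyl group sits on N2 and an aryl group on C4 in the reaction as drawn: `C[n:2]1[n:8][n:3][c:4](-c2ccccc2[N+](=O)[O-])[n:1]1>>C[N-:2][N+:1]#[C:4]c1ccccc1[N+](=O)[O-].[N:8]#[N:3]`.

As drawn, from left to right, this step is a loss of dinitrogen from a 2,5-disubstituted tetrazole to a nitrile imine.

What is the reactant? It holds a five-membered ring of four nitrogen atoms and one carbon atom. Going round this ring, the atoms run N2, N8, N3, C4, N1, and N1 closes back onto N2. N2 carries the methyl group and C4 carries the aryl group, while N8, N3 and N1 bear nothing beyond their ring neighbours. The two substituted positions, N2 and C4, are separated on one side by N1 and on the other by the pair N8 and N3.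

What is the aryl group? It is a benzene ring joined to C4 through one of its carbons. The neighbouring carbon of that ring bears a nitro group, so the nitro group stands ortho to the bond to C4. As drawn, this group has a positive formal charge on its nitrogen and a negative formal charge on one oxygen, and none of its bonds stands among those that change.

Which bonds break? Two do: C4-N3 and N2-N8. Both belong to the five-membered ring, and they lie on either side of the pair N8 and N3.

What is new in the products? N8 and N3 end up as dinitrogen, `[N:8]#[N:3]`, with N8-N3 as its triple bond. The other product is the open chain `C[N-:2][N+:1]#[C:4]c1ccccc1[N+](=O)[O-]`, in which C4-N1 is a triple bond, N1 bears a positive formal charge, and N2 bears a negative formal charge beside its methyl group.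

Counted from the reactant at its lowest located minimum; in this class one molecule passes through the saddle point; all at B3LYP-D3(BJ)/def2-SVP in the gas phase, the geometries and harmonic frequencies too.

Zero-point energy is what a molecule's vibrations keep at absolute zero; a barrier takes in its change from starting point to saddle point.

A correction of -3.8 kcal/mol leads from 42.7 kcal/mol in electronic energy to 38.9 kcal/mol with zero-point energy.

In the 197 reactions counted for this class the median correction is -3.7 kcal/mol, four in five from -3.9 kcal/mol to -3.6 kcal/mol.

Among these reactions a correction of -3.7 kcal/mol brought the electronic barrier to the one with zero-point energy, within a margin of 0.2 kcal/mol, in at least four cases in five.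

For this reaction the median correction gives 39.0 kcal/mol, the computed barrier 38.9 kcal/mol: a gap of 0.1 kcal/mol, inside the margin.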